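The methoxy member: `CO[C:6]1=[C:5](Cl)[CH2:2][O:9][C:7](=O)[CH2:4]1>>CO[C:6]([C:5](Cl)=[CH2:2])=[CH2:4].O=[C:7]=[O:9]`. The chloro member: `O=[C:7]1[CH2:4][C:6](Cl)=[C:5](Cl)[CH2:2][O:9]1>>O=[C:7]=[O:9].Cl[C:6](=[CH2:4])[C:5](Cl)=[CH2:2]`. Taken from left to right as drawn, the one reaction is a retro-hetero-Diels-Alder loss of carbon dioxide from a 3,6-dihydro-2-pyranone to a diene and so is the other.

The single change between the two structures is the group on C6: a methoxy group in the methoxy member, a chlorine atom in the chloro member. Each left-hand side is one molecule, a six-membered ring that holds the oxygen O9 beside the carbonyl carbon C7. Each right-hand side is two molecules: carbon dioxide, built from C7, O9 and the carbonyl oxygen, and an open-chain diene with methylene ends at C2 and C4. Two ring bonds are gone on the right, C4-C7 and C2-O9. Three bonds that are single in the ring are double on the right: C4-C6, C5-C2 and O9-C7. C6-C5, the double bond of the ring, drops to a single bond. The changed group sits on C6 on both sides. C6 is itself an atom whose bonds change, as an end of C4-C6 and of C6-C5, and it stands next to C4, which is an end of the broken C4-C7 bond. On the right, the group sits on an inner carbon of the diene, bonded to the methylene carbon C4 and to C5.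

Which member has the lower, that is the more negative, reaction energy is said only for differences above 1.0 kcal/mol; what is compared throughout is the electronic reaction energy in the gas phase; the four numbers rest on the structures optimised at B3LYP-D3(BJ)/def2-SVP; either member's reaction energy is a difference between the separate, relaxed molecules of the two sides: right-hand side less left-hand side. For the reaction energy at M06-2X/def2-TZVP the calculation returns -3.2 kcal/mol for the methoxy member and 1.1 kcal/mol for the chloro member; the methoxy member's reaction energy is the lower of the two, by 4.3 kcal/mol. At ωB97M-V/def2-TZVP, -3.0 kcal/mol is computed as the reaction energy of the methoxy member, 1.0 kcal/mol as that of the chloro member; the methoxy member's reaction energy is the lower of the two, by 4.0 kcal/mol. Subtracting the methoxy member's reaction energy from the chloro member's gives the energy of a formal exchange: the chloro member's reaction forwards, the methoxy member's backwards. The step from M06-2X/def2-TZVP to ωB97M-V/def2-TZVP changes the reaction energy of the methoxy member by +0.2 kcal/mol and that of the chloro member by -0.1 kcal/mol: the difference goes from +4.3 kcal/mol to +4.0 kcal/mol, a change of 0.3 kcal/mol. From 306 reactions of this class 387 pairs were formed and counted: a pair's difference changes by a median of 0.3 kcal/mol, against 0.3 kcal/mol for a reaction energy alone, both as sizes; in eight pairs out of ten the change is 0.6 kcal/mol or less; ranking is possible at M06-2X/def2-TZVP for 272 pairs: at ωB97M-V/def2-TZVP the ranking comes out the same in 255, opposite in none, too close to call in 17; this pair is part of that count. For a pair of the class that was not counted, the difference at M06-2X/def2-TZVP serves as the estimate at ωB97M-V/def2-TZVP, to within 0.6 kcal/mol eight times out of ten; the ranking is kept in 255 of 272 ranked pairs; for a single reaction energy the median shift, 0.3 kcal/mol, is not above the 0.3 kcal/mol by which a difference changes; the counts compare one setting with the other and give no verdict on either level. The rule, applied to this pair, misses by 0.3 kcal/mol, within the 0.6 kcal/mol allowed; at M06-2X/def2-TZVP as at ωB97M-V/def2-TZVP, the lower reaction energy belongs to the methoxy member.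

How often such an estimate holds was counted on some computed cases of the class; for further cases it may hold less often.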